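`C/[C:5]([N:9]=[N+:4]=[N-:6])=[N:8]\c1ccccc1Cl`

Read the left-hand side first: C5 carries a methyl group and an azide chain, and its double-bond partner N8 carries a benzene ring with a chlorine on the ring carbon next to the point of attachment. The step as drawn is `C/[C:5]([N:9]=[N+:4]=[N-:6])=[N:8]\c1ccccc1Cl>>C[c:5]1[n:9][n:4][n:6][n:8]1-c1ccccc1Cl`. The step drawn here, read from left to right, is an azide-tetrazole ring closure. The reactant is an open-chain molecule built around the carbon-nitrogen double bond between C5 and N8, with the azide chain of three nitrogens joined to C5 through N9. In that chain, N4 in the middle carries the formal positive charge and N6 at the end carries the formal negative charge. The product is a tetrazole, with a ring of four nitrogens and one carbon. Its ring runs C5, N9, N4, N6, N8 and back to C5. N8-N6 is the new bond, and it closes the ring. No link between atoms of the reactant is gone. In a drawing of the product with localised bonds, C5-N9 rises to a double bond, and N8-C5 and N9-N4 each drop to a single bond. The product is drawn with no formal charge on any atom. N8 has three neighbours there: C5, N6 and the chlorinated benzene ring.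

Electronic energies in the gas phase are used throughout; the geometries come from B3LYP-D3(BJ)/def2-SVP and stay the same at both levels; reaction energies are differences between the reactant and the product, each at its lowest located minimum. This step's reaction energy reads -9.9 kcal/mol at B3LYP-D3(BJ)/def2-SVP and -15.8 kcal/mol at ωB97M-V/def2-TZVP: a shift of -5.9 kcal/mol. For this class (401 counted steps), the same change of level shifts the reaction energy by -5.7 kcal/mol in the median, by -6.2 kcal/mol to -5.1 kcal/mol in eight of ten; this step is among those counted and lies inside that span. With a further step of this class in hand, take 5.7 kcal/mol off the value at B3LYP-D3(BJ)/def2-SVP, and the result estimates that step's reaction energy at ωB97M-V/def2-TZVP, with a margin of 0.6 kcal/mol, that span's farthest reach from its median; the margin tells how well the one level can stand in for the other in this class, not how accurate either is. On this step: -9.9 kcal/mol less 5.7 kcal/mol gives -15.6 kcal/mol, where ωB97M-V/def2-TZVP gives -15.8 kcal/mol; the two values lie 0.2 kcal/mol apart, inside the margin.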